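Case A is `c1(N)nc2c(c(NCCCC)n1)[CH2:7][N:3]([CH2:6]C2)[C:4](=[O:5])[CH:1]([CH3:2])C`. Start at the butyl chain: it leads through a secondary amine nitrogen onto a pyrimidine ring that also bears an amino group. That ring shares an edge with a six-membered ring, and walking round from the aromatic carbon one meets the methylene C7, then the ring nitrogen N3, whose other ring neighbour is the methylene C6. Beyond N3 stands the carbonyl carbon C4, bearing O5 and the isopropyl carbon C1.

Case B is `c1c(cc2ccccc2c1)CCCSC([C@H:14]1[N:9]([CH2:10]CC1)[C:12](=[O:8])[C:11]([C:13](CC)(C)C)=O)=O`. Start at the ethyl end: it runs into the quaternary carbon C13 with its two methyl groups, then the ketone carbon C11, then the amide carbonyl carbon C12 with O8. C12 is bonded to N9 of a five-membered ring, whose neighbours there are the methylene C10 and the methine C14. C14 carries a thioester, and from its sulfur a propyl chain leads to a naphthalene.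

A neural network potential named OrbMol v2 yielded both energies and geometries.

Both moving parts join a carbonyl carbon to a ring nitrogen flanked by two ring carbons. They differ in ring size, in the flanking carbons, where C14 alone carries a substituent, and in the neighbour of the carbonyl carbon: an isopropyl carbon at C4, a ketone carbon at C12.

In each the step is a rotation around the bond from carbon to nitrogen of a tertiary amide.

At the outset C7 of case A stands on the side of O5, and at the finish C6 does. The torsion angle O5-C4-N3-C7 of case A is about 5° at the outset, 65° at the top and about -165° at the finish; the dihedral angle O5-C4-N3-C6 of case A moves from about 175° through -57° at the top to about -10°. At the top C7 and C6 of case A straddle the carbonyl plane and lean toward O5. At the outset C4-N3 of case A is 1.37 Å, at the top 1.45 Å, at the finish 1.37 Å. At the top the angle sum at N3 of case A comes to about 330°; it is 359° at the outset and 355° at the finish. C4-O5 of case A goes from 1.22 Å at the outset to 1.20 Å at the top and to 1.22 Å at the finish. C4-C1 of case A turns as well on the way; the torsion angle N3-C4-C1-C2 of case A is about -80° at the outset, -175° at the top and about 55° at the finish.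

Counting starts at the starting form, in gas-phase electronic energy.

The path crosses a barrier of 14.4 kcal/mol for case A.

One starting conformer of each molecule was followed.

The second minimum of case A sits 3.2 kcal/mol above the first, and the arithmetic leaves a return barrier of case A of 11.2 kcal/mol.

The potential approximates ωB97M-V with def2-TZVPD.

The second drawing is read in the same order. The side of O8 of case B is held by C10 at the outset and by C14 at the finish. The torsion angle O8-C12-N9-C10 of case B reads 73° at the top, against about 0° at the outset and about 175° at the finish; at the outset the dihedral angle O8-C12-N9-C14 of case B is about -175°, at the top -53°, at the finish about 5°. At the top C10 and C14 of case B straddle the carbonyl plane and lean toward O8. C12-N9 of case B reads 1.43 Å at the top, against 1.35 Å at the outset and 1.35 Å at the finish. At the top the total of the bond angles around N9 of case B comes to about 335°; it is 360° at the outset and 359° at the finish. C12-C11 of case B goes from 1.54 Å at the outset to 1.53 Å at the top and to 1.53 Å at the finish. The group joined through C11-C12 of case B turns as well; at the outset the departure from flat about C11-C12 of case B is about 40°, at the top about 75°, at the finish about 60°. This climb passes a 20.6 kcal/mol barrier for case B. The step of case B ends 1.4 kcal/mol above its start, giving a return barrier of case B of 19.2 kcal/mol.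

Each molecule has one located transition state here, and more may exist.

The two tops can now be set side by side.

From case A to case B the barrier goes up by 6.2 kcal/mol.

In the drawings the ring, the flanking carbons and the group on the carbonyl carbon all change along with the axis.

These are different molecules, so a gap in barrier need not come from the axis alone.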